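`CO[C:5](=[O:1])[N-:2][N+:6]#[C:9]C1OCCO1>>CO[c:5]1[o:1][c:9](C2OCCO2)[n:6][n:2]1`

`CO[C:5](=[O:1])[N-:2][N+:6]#[C:9]c1ccc(C(F)(F)F)cc1>>CO[c:5]1[o:1][c:9](-c2ccc(C(F)(F)F)cc2)[n:6][n:2]1`

The two reactions shown share their class: either one, taken from left to right as drawn, is a ring closure of an N-acyl nitrile imine to a 1,3,4-oxadiazole.

The single change between the two structures is the group on C9. The 1,3-dioxolan-2-yl member carries there a saturated five-membered ring with two oxygens, joined to C9 through the carbon between those oxygens. The 4-(trifluoromethyl)phenyl member carries a benzene ring, joined to C9 through one ring carbon, with the trifluoromethyl group on the ring carbon opposite. On the left-hand side of each reaction stands an open chain: C5 is double-bonded to O1 and single-bonded to N2, N2 bears a negative formal charge, its neighbour N6 bears a positive one, and N6 is triple-bonded to C9. On the right-hand side stands a neutral molecule with a five-membered ring made of O1, C5, N2, N6 and C9. For both members the new bond is C9-O1, which closes this ring. No bond between these atoms is gone. Written with localised bonds, the ring shows three further changes. C5-O1 drops to a single bond. N2-C5 rises to a double bond. C9-N6 changes from a triple to a double bond. On both sides of each reaction the changed group sits directly on C9, an atom whose bonds change.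

Neither kind of energy has structures of its own: structures and harmonic frequencies are those of B3LYP-D3(BJ)/def2-SVP; for both members the reaction energy is taken between the reactant and the product, each at its lowest located minimum, right-hand side less left-hand side; which member has the lower, that is the more negative, reaction energy is said only for differences above 1.0 kcal/mol; neither the level nor the medium changes: each number is a reaction energy at B3LYP-D3(BJ)/def2-SVP in the gas phase; free energy is meant at 298.15 K, with each molecule as an ideal gas at 1 atm.

For the reaction energy in electronic energy the calculation returns -21.7 kcal/mol for the 1,3-dioxolan-2-yl member and -24.8 kcal/mol for the 4-(trifluoromethyl)phenyl member; the difference comes to 3.1 kcal/mol, and the lower value belongs to the 4-(trifluoromethyl)phenyl member.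

The reaction energies in free energy are -19.1 kcal/mol (the 1,3-dioxolan-2-yl member) and -21.0 kcal/mol (the 4-(trifluoromethyl)phenyl member); the difference comes to 1.9 kcal/mol, and the lower value belongs to the 4-(trifluoromethyl)phenyl member.

The 4-(trifluoromethyl)phenyl member's reaction energy less the 1,3-dioxolan-2-yl member's equals the energy of an exchange on paper, in which the 4-(trifluoromethyl)phenyl member's reaction runs forwards and the 1,3-dioxolan-2-yl member's backwards.

On going from electronic energy to free energy the reaction energy of the 1,3-dioxolan-2-yl member shifts by +2.6 kcal/mol, the one of the 4-(trifluoromethyl)phenyl member by +3.8 kcal/mol; with its sign, the difference is -3.1 kcal/mol before and -1.9 kcal/mol after the change, 1.2 kcal/mol apart.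

Within the class (56 counted pairs from 53 reactions), the median shift of a reaction energy is 3.7 kcal/mol in size, the median change of a difference 0.3 kcal/mol; eight in ten differences change by 0.7 kcal/mol or less; for the 30 pairs that can be ranked in electronic energy, the ranking in free energy is the same in 29, reversed in none and too close to call in 1; that count includes this pair.

Given a further pair from this class, the difference in electronic energy serves as the estimate in free energy, to within 0.7 kcal/mol eight times out of ten; the lower member stays the lower in 29 of 30 pairs that can be ranked; for a single reaction energy the median shift is 3.7 kcal/mol, two times the difference's 0.3 kcal/mol or more; what is measured is the change of the kind of energy, not the error of the harmonic treatment.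

For this pair the rule is off by 1.2 kcal/mol, a miss outside the 0.7 kcal/mol that covers eight pairs in ten; the ranking is the same both times: the 4-(trifluoromethyl)phenyl member lies lower in electronic energy and in free energy.

How often such an estimate holds was counted on some computed cases of the class; for further cases it may hold less often.

B3LYP-D3(BJ)/def2-SVP puts the electronic reaction energies too high: on the same geometries ωB97M-V/def2-TZVP gives -31.2 kcal/mol for the 1,3-dioxolan-2-yl member and -34.9 kcal/mol for the 4-(trifluoromethyl)phenyl member.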